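A: Take the bonds to be made and broken in `CC(=O)[CH2:9][C@@H:5](C(F)(F)F)[O:7][C:2](C)=[O:1]>>CC(=O)/[CH:9]=[CH:5]\C(F)(F)F.C[C:2](=[O:7])[OH:1]`. H9-O1 forms, H9-C9 breaks and C5-O7 breaks.

B: That moves a hydrogen from carbon to oxygen and takes O7 off C5. What else changes in the drawing?

A: C9-C5 rises to a double bond, with the trifluoromethyl group on C5. In the ester part, O7-C2 rises to a double bond and C2-O1 drops to a single bond. O7 leaves as part of the acid, with the former H9 on O1.

B: What is the step called?

A: The step drawn here, read from left to right, is an ester pyrolysis (syn elimination of an acid from a carboxylic or carbonic ester).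

B: And the shape of the saddle point?

A: The reacting atoms form a ring of six atoms: H9, O1, C2, O7, C5 and C9. It is s-cis: the non-reacting carbonyl group on C9 has its oxygen on the same side of its bond to C9 as the forming double bond C9-C5.

B: Then the open questions. How high is the barrier, from which point is it counted, and how far does the figure shift with the level?

A: We need a convention for that: energies are given in electronic energy at ωB97M-V/def2-TZVP//B3LYP-D3(BJ)/def2-SVP in the gas phase and a barrier is counted from the reactant at its lowest located minimum, unless something else is named. The climb to the saddle point comes out as a barrier of 49.5 kcal/mol above the reactant at its lowest located minimum, in electronic energy at ωB97M-V/def2-TZVP//B3LYP-D3(BJ)/def2-SVP in the gas phase.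

B: The reactant end of the path is a minimum too. What does a count from there give?

A: From that minimum the calculation has a barrier of 48.0 kcal/mol above the minimum at the reactant end of the path, in electronic energy at ωB97M-V/def2-TZVP//B3LYP-D3(BJ)/def2-SVP in the gas phase.

B: Now keep the geometries and change the level. What does each give?

A: Keeping the structures of the saddle point and of the minima on both sides as B3LYP-D3(BJ)/def2-SVP gave them, the barrier in electronic energy above the reactant at its lowest located minimum in the gas phase is 45.5 kcal/mol at B3LYP-D3(BJ)/def2-SVP, 49.0 kcal/mol at B3LYP-D3(BJ)/6-31G(d), 53.0 kcal/mol at M06-2X/6-31G(d) and 49.5 kcal/mol at ωB97M-V/def2-TZVP.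

B: And the shifts against the level of the geometries?

A: From B3LYP-D3(BJ)/def2-SVP to B3LYP-D3(BJ)/6-31G(d)//B3LYP-D3(BJ)/def2-SVP the barrier, counted from the reactant at its lowest located minimum, rises by 3.5 kcal/mol; both barriers are in electronic energy in the gas phase. From B3LYP-D3(BJ)/def2-SVP to M06-2X/6-31G(d)//B3LYP-D3(BJ)/def2-SVP the barrier, counted from the reactant at its lowest located minimum, rises by 7.5 kcal/mol; both barriers are in electronic energy in the gas phase.

B: Where does the step lead?

A: The step has a 17.4 kcal/mol reaction energy between the minima at the two ends of the path, in electronic energy at ωB97M-V/def2-TZVP//B3LYP-D3(BJ)/def2-SVP in the gas phase. The path also has a 16.8 kcal/mol reaction energy between the minima at the two ends of the path, in electronic energy at B3LYP-D3(BJ)/def2-SVP in the gas phase.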